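`CCC(=O)[N-:8][N+:1](C)=[CH2:9].CC[C:7]#[CH:3]>>CCC(=O)[N:8]1[N:1](C)[CH2:9][C:7](CC)=[CH:3]1`

`CCC(=O)[N-:8][N+:1](C)=[CH2:9].COC[C:7]#[CH:3]>>CCC(=O)[N:8]1[N:1](C)[CH2:9][C:7](COC)=[CH:3]1`

Each of the two reactions drawn here, read from left to right, is a 1,3-dipolar cycloaddition of an azomethine imine to an alkyne.

The single change: the group on C7 of the alkyne is an ethyl in the ethyl member and a methoxymethyl in the methoxymethyl member. C7 gains a bond, C9-C7, and the changed group sits directly on that reacting atom. In the ethyl member a methylene links C7 to a methyl; in the methoxymethyl member a methylene links C7 to an ether oxygen, and that oxygen carries a methyl. Both alkynes are terminal: C3 carries a hydrogen. The azomethine imine is identical in both members, `[CH2:9]=[N+:1](C)[N-:8]C(=O)CC`. N1 carries a formal positive charge, a methyl and a double bond to the methylene carbon C9; N8 carries a formal negative charge and a propanoyl group. Two bonds form in both members: C9-C7 and N8-C3. Nothing breaks outright. C9-N1 drops to a single bond, and C7-C3, triple in the alkyne, is double in the product. Each product is a neutral five-membered ring of two adjacent nitrogens and three carbons, a dihydropyrazole. In that ring N8 keeps the propanoyl, N1 keeps the methyl, and C7 keeps the ethyl or methoxymethyl group.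

A barrier means, for both members, the height above the separated molecules; the numbers compared are electronic energies in the gas phase; one set of geometries, from B3LYP-D3(BJ)/def2-SVP, serves both levels; which barrier is the lower is said only for gaps over 1.0 kcal/mol.

At B3LYP/def2-SVP one finds a barrier of 17.7 kcal/mol for the ethyl member and of 15.7 kcal/mol for the methoxymethyl member: the two lie 2.0 kcal/mol apart, and the methoxymethyl member has the lower barrier.

The barriers at B3LYP-D3(BJ)/def2-SVP are 9.8 kcal/mol for the ethyl member and 7.7 kcal/mol for the methoxymethyl member; the methoxymethyl member's is the lower by 2.1 kcal/mol.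

Set against B3LYP/def2-SVP, B3LYP-D3(BJ)/def2-SVP moves the ethyl member's barrier by -7.9 kcal/mol and the methoxymethyl member's by -8.0 kcal/mol; the gap between the two, counted as the methoxymethyl member's barrier less the ethyl member's, changes from -2.0 kcal/mol to -2.1 kcal/mol, by 0.1 kcal/mol.

Among 99 counted pairs that 121 reactions of the class form, the median size of a barrier's move is 8.1 kcal/mol, that of a gap's move 0.5 kcal/mol; 0.9 kcal/mol or less is the move of eight gaps in ten; counted over the 69 pairs whose gap is called at B3LYP/def2-SVP: the same order at B3LYP-D3(BJ)/def2-SVP in 63, the other order in none, too close to call in 6; this pair is one of those counted.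

For a further pair of this class, take the gap at B3LYP/def2-SVP as the estimate of the gap at B3LYP-D3(BJ)/def2-SVP, usually to within 0.9 kcal/mol; a barrier by itself moves by 8.1 kcal/mol in the median, at least twice as far as a gap (0.5 kcal/mol); these numbers are on the change of level alone, not on how true either level is.

Worked on this pair: a move of 0.1 kcal/mol, within the allowance of 0.9 kcal/mol; the methoxymethyl member has the lower barrier at B3LYP/def2-SVP and at B3LYP-D3(BJ)/def2-SVP alike: the order holds.

How often such an estimate holds was counted on some computed cases of the class; for further cases it may hold less often.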